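A: On seeing `[H]/[N:1]=[C:7](C)\[C:2](O)=[CH:9]/N`, the forecaster thought of an open chain that would have to fold in on itself. N1 stands at one end, C9 at the other, and C7 and C2 are the inner atoms.

B: What must happen, read from the drawing alone?

A: The product is `C[C@:7]12[NH:1][C@@:2]1(O)[C@H:9]2N`. C7-C9 forms and C2-N1 forms. The link between C7 and C2 stays, so two three-membered rings share that edge. C2-C9 drops to a single bond, and C7-N1 drops to a single bond.

B: And how did the forecaster argue toward a barrier?

A: The forecaster reasoned that each end would have to swing inward toward the inner atom on the opposite side. It reasoned that both double bonds would be twisted out of conjugation in that motion. The forecaster judged that the hydroxyl group on C2 and the amino group on C9 would push electron density into the chain, and that an attack of N1 on C2 would suffer from it. It expected no intermediate to be stabilised enough to open an easier route. The forecaster concluded that the climb would be very high.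

B: What of the look of the saddle point?

A: The forecaster pictured both small rings as already partly made there, with the carbon frame already puckered. It expected a transition state close to the product in appearance, a late one. On the lengths, the forecaster thought that the bond between the two carbons would be the longer of the two new bonds. It reasoned that nitrogen is the smaller atom and that its lone pair would engage C2 at closer range.

B: Then to the calculation. Geometry before energy, please.

A: The reacting atoms form a ring of four atoms at the saddle point. The optimised structure has a C7-C9 distance of 1.74 Å at the transition state. For that contact, the forecast of 2.05 Å for C7-C9 came out 0.31 Å too long.

B: And the bond to nitrogen?

A: The same structure shows a C2-N1 distance of 2.14 Å. The forecast of 1.95 Å for C2-N1 came out 0.19 Å too short.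

B: Where do the two distances end up?

A: The path ends with a C7-C9 distance of 1.50 Å at the product end of the path and a C2-N1 distance of 1.49 Å.

B: Distances alone tell me little about how far the bonding has come. What measure do you use?

A: A word on definitions: charges are IAO charges and bond orders are Wiberg bond orders in the IAO basis, at B3LYP-D3(BJ)/def2-SVP. By that measure C7-C9 has made 69% of its change in bond order at the transition state, and C2-N1 has made 48% of its change in bond order.

B: What do the two old double bonds look like at that point?

A: The saddle point carries a C2-C9 bond order of 1.08 and a C7-N1 bond order of 1.15.

B: Does the vibration along the path tell the same atoms apart?

A: The structure has a single imaginary frequency of 590i cm-1. Within that motion, of the stretching of the two forming bonds in the imaginary mode, C7-C9 makes up 82%.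

B: How does the path itself run?

A: The computed path is plain on this: along the path the bonds change in one stage. Averaged, the two forming bonds have made 59% of their change in bond order on average at the transition state.

B: So where on the path does the saddle point stand?

A: On its position, the blind forecast that the transition state would be late does not hold: the transition state is central.

B: Now the energies. State your convention once.

A: For the energies, what follows is electronic energy at ωB97M-V/def2-TZVP on geometries from B3LYP-D3(BJ)/def2-SVP in the gas phase wherever nothing else is named, with each barrier counted from the minimum at the reactant end of the path. The closure of the two rings costs a reaction energy of 48.0 kcal/mol in electronic energy between the minima at the two ends of the path at ωB97M-V/def2-TZVP//B3LYP-D3(BJ)/def2-SVP in the gas phase.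

B: Do the other functionals tell you anything about the climb?

A: Two of them were tried on the same geometries. One yields a barrier in electronic energy above the minimum at the reactant end of the path at B3LYP-D3(BJ)/def2-SVP in the gas phase that comes to 86.2 kcal/mol. Another yields a barrier in electronic energy above the minimum at the reactant end of the path at M06-2X/def2-TZVP//B3LYP-D3(BJ)/def2-SVP in the gas phase that comes to 88.2 kcal/mol.

B: And the reference value?

A: The calculation finds a barrier in electronic energy above the minimum at the reactant end of the path at ωB97M-V/def2-TZVP//B3LYP-D3(BJ)/def2-SVP in the gas phase that comes to 87.0 kcal/mol. Against that number, the blind forecast of 55.0 kcal/mol for the barrier in electronic energy above the minimum at the reactant end of the path at ωB97M-V/def2-TZVP//B3LYP-D3(BJ)/def2-SVP in the gas phase came out 32.0 kcal/mol too low.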